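Which bonds have to be made and broken, label by label? Read them off the step as drawn: `C/[C:5](=[N:6]\O)[CH2:9][CH:1]=O>>C[C:5]([N:6](O)[CH:1]=O)=[CH2:9]`. Steps of two public data sets, computed anew, with the same pattern of forming, breaking and order-changing bonds between the same elements make up its class. C1-N6 forms and C9-C1 breaks. Those are the only two bonds that appear or vanish. What are you looking at on the left? The reactant is an open chain of four carbons: a methyl group, then C5, then the methylene carbon C9, then the aldehyde carbon C1. C5 carries a double bond to N6, and N6 carries a hydroxyl group, giving you an oxime at C5 and an aldehyde at C1.

What sits at each reacting atom? C1 bears one hydrogen and a doubly bonded oxygen. C9 bears two hydrogens and stands between C1 and C5. C5 bears the methyl group. N6 bears the hydroxyl group and is bonded to no carbon other than C5.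

Which other bonds change? C9-C5 rises to a double bond, and C5-N6 drops to a single bond, in the same step. Now count the atoms involved: C1, C9, C5 and N6. At the saddle point these reacting atoms form a ring of four atoms. What happens to C1? It takes its hydrogen and its oxygen along, and the whole formyl unit passes from C9 to N6.

The product is a formamide: N6 now bears the formyl group, the hydroxyl group and C5, and C5 now bears a terminal methylene group, C9, through the new double bond.

Barriers from the minimum at the reactant end of the path, in electronic energy, in the gas phase, on geometries optimised at B3LYP-D3(BJ)/def2-SVP. This step's barrier reads 46.4 kcal/mol at M06-2X/def2-TZVP and 47.3 kcal/mol at ωB97M-V/def2-TZVP, a move by +0.9 kcal/mol. Of its class 282 steps are computed alike: for them that move has a median of -0.1 kcal/mol, and eight of ten lie between -0.8 kcal/mol and +1.0 kcal/mol: this step lies inside that span. A small median move, -0.1 kcal/mol: what counts on a next step of this class computed alike is the allowance, 1.1 kcal/mol around the barrier at M06-2X/def2-TZVP with the median added: it held in eight of ten or more of these steps. This step's own sum, 46.3 kcal/mol, misses its barrier at ωB97M-V/def2-TZVP by 1.0 kcal/mol: within the allowance; with nothing added the two barriers lie 0.9 kcal/mol apart; this step is one of the 282 steps counted.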